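Question: for the step drawn below, how high is the barrier at each level of theory, and how far does each value lie from the value at the level of the geometry?

The bonds to be made and broken can be read from the reaction `CC[C:8](=[O:7])/[CH:3]=[C:9](/C)[O:6][C:2](=O)C(F)F>>CC/[C:8]([O:7][C:2](=O)C(F)F)=[CH:3]/[C:9](C)=[O:6]`: O7-C2 forms and O6-C2 breaks. C2 is the carbonyl carbon of the group that carries the difluoromethyl end, and it leaves O6 on C9 for O7 on C8. The chain between the two oxygens changes with it: C8-C3 rises to a double bond, C9-O6 rises to a double bond, O7-C8 drops to a single bond and C3-C9 drops to a single bond. C8 carries an ethyl group and C9 a methyl group on both sides of the arrow. As drawn, from left to right, this step is a 1,5-shift of an acyl group between the two oxygens of an enol ester of a 1,3-dicarbonyl compound.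

The saddle point and the minima on both sides were optimised at B3LYP-D3(BJ)/def2-SVP, and every other level here is a single point on those structures. How high is the barrier at the level of the geometry, and what do the other levels give? What reaction energy belongs to each level? How far does each barrier lie from the first one?

The level here is B3LYP-D3(BJ)/def2-SVP in the gas phase and the kind of energy electronic energy, save where another is named; a barrier is measured from the reactant at its lowest located minimum. The barrier on which the comparison rests is a 10.5 kcal/mol barrier at B3LYP-D3(BJ)/def2-SVP in the gas phase, in electronic energy, above the reactant at its lowest located minimum. The single points begin with a change of basis set alone, which brings a 10.3 kcal/mol barrier at B3LYP-D3(BJ)/def2-TZVP//B3LYP-D3(BJ)/def2-SVP in the gas phase, in electronic energy, above the reactant at its lowest located minimum. Keeping that basis set and changing the functional leads to a 13.4 kcal/mol barrier at M06-2X/def2-TZVP//B3LYP-D3(BJ)/def2-SVP in the gas phase, in electronic energy, above the reactant at its lowest located minimum. A third functional on that basis set returns an 11.3 kcal/mol barrier at ωB97M-V/def2-TZVP//B3LYP-D3(BJ)/def2-SVP in the gas phase, in electronic energy, above the reactant at its lowest located minimum. A fourth functional comes with two basis sets, and the first of them brings a 12.1 kcal/mol barrier at ωB97X-D/def2-SVP//B3LYP-D3(BJ)/def2-SVP in the gas phase, in electronic energy, above the reactant at its lowest located minimum. The second brings an 11.9 kcal/mol barrier at ωB97X-D/6-311+G(d,p)//B3LYP-D3(BJ)/def2-SVP in the gas phase, in electronic energy, above the reactant at its lowest located minimum.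

Now the reaction energies, in the same sequence of levels. The sequence opens with a reaction energy of 0.6 kcal/mol at B3LYP-D3(BJ)/def2-SVP in the gas phase, in electronic energy, between the reactant and the product, each at its lowest located minimum. Next come a reaction energy of 0.3 kcal/mol at B3LYP-D3(BJ)/def2-TZVP//B3LYP-D3(BJ)/def2-SVP in the gas phase, in electronic energy, between the reactant and the product, each at its lowest located minimum and a reaction energy of 0.4 kcal/mol at M06-2X/def2-TZVP//B3LYP-D3(BJ)/def2-SVP in the gas phase, in electronic energy, between the reactant and the product, each at its lowest located minimum. After these come a reaction energy of 0.4 kcal/mol at ωB97M-V/def2-TZVP//B3LYP-D3(BJ)/def2-SVP in the gas phase, in electronic energy, between the reactant and the product, each at its lowest located minimum and a reaction energy of 0.6 kcal/mol at ωB97X-D/def2-SVP//B3LYP-D3(BJ)/def2-SVP in the gas phase, in electronic energy, between the reactant and the product, each at its lowest located minimum. The sequence closes with a reaction energy of 0.1 kcal/mol at ωB97X-D/6-311+G(d,p)//B3LYP-D3(BJ)/def2-SVP in the gas phase, in electronic energy, between the reactant and the product, each at its lowest located minimum.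

That leaves the distance of each barrier from the level of the geometry, again in the same sequence. For the change of basis set, from B3LYP-D3(BJ)/def2-SVP to B3LYP-D3(BJ)/def2-TZVP//B3LYP-D3(BJ)/def2-SVP the barrier, counted from the reactant at its lowest located minimum, moves by 0.2 kcal/mol, which counts as about the same; both barriers are in electronic energy in the gas phase. For the second functional, from B3LYP-D3(BJ)/def2-SVP to M06-2X/def2-TZVP//B3LYP-D3(BJ)/def2-SVP the barrier, counted from the reactant at its lowest located minimum, rises by 2.9 kcal/mol; both barriers are in electronic energy in the gas phase. For the third functional, from B3LYP-D3(BJ)/def2-SVP to ωB97M-V/def2-TZVP//B3LYP-D3(BJ)/def2-SVP the barrier, counted from the reactant at its lowest located minimum, moves by 0.8 kcal/mol, which counts as about the same; both barriers are in electronic energy in the gas phase. For the fourth functional, on the first of its basis sets, from B3LYP-D3(BJ)/def2-SVP to ωB97X-D/def2-SVP//B3LYP-D3(BJ)/def2-SVP the barrier, counted from the reactant at its lowest located minimum, rises by 1.6 kcal/mol; both barriers are in electronic energy in the gas phase. On the second of its basis sets, from B3LYP-D3(BJ)/def2-SVP to ωB97X-D/6-311+G(d,p)//B3LYP-D3(BJ)/def2-SVP the barrier, counted from the reactant at its lowest located minimum, rises by 1.4 kcal/mol; both barriers are in electronic energy in the gas phase.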